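`C/C(=C\C#N)CCC/C(C)=C/CC[C:3](C)=[O:4].[RuH:6]1<-2<-3<-4<-5<-6(<-[NH:1](C)CC[O]1)<-[c]1(C)[cH]2[c]3(C)[cH]6[c]5([cH]41)C`

The nitrile, the alkenes of the chain, the methyl-bearing arene ring on ruthenium and the chain that joins N1 to the oxygen on the metal stay the same on both sides of the step. The step reads as follows: `C/C(=C\C#N)CCC/C(C)=C/CC[C:3](C)=[O:4].[RuH:6]1<-2<-3<-4<-5<-6(<-[NH:1](C)CC[O]1)<-[c]1(C)[cH]2[c]3(C)[cH]6[c]5([cH]41)C>>C/C(=C\C#N)CCC/C(C)=C/CC[C@H:3](C)[OH:4].[Ru:6]<-1<-2<-3<-4<-56([N:1](C)CC[O]6)<-[c]6(C)[cH]1[c]2([cH]3[c]4([cH]56)C)C`. The change drawn is a transfer of two hydrogens, one from ruthenium and one from nitrogen, to a carbonyl group. An arrow in the drawing shows a ligand atom that lends electrons to the metal, and arrows from neighbouring carbons stand for one side-on hold. The neural network potential OrbMol v2 provided the structures and energies. In the drawing, C3 carries O4 and a methyl group, H6 sits on Ru6, and H1 sits on N1, which also carries a methyl group. The ligands of Ru6 at the start include mesitylene and an amino alkoxide. As drawn, C3-H6 and O4-H1 form, and Ru6-H6 and N1-H1 break. The two molecules make up a single complex at the start and at the end.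

The forecaster was given the structures, the type of step, the method and a remark on the start, but no number. The forecaster judged that the arene and the anionic alkoxide pushed density toward ruthenium and made H6 strongly hydridic. It reasoned that H1, held by a nitrogen bound to the metal, was fairly acidic and could hydrogen-bond to O4, which pointed to a pre-organised start and a true climb from a stabilised minimum. It judged C3 only a moderate electrophile in a plain dialkyl methyl ketone, with the remote nitrile and alkenes as spectators, and expected this to raise the barrier somewhat against an aryl ketone. It reasoned that the methyl groups added mild crowding and that the concerted ring kept charge separation small, with H6 moving ahead of H1, and it expected a modest barrier. It judged the step near thermoneutral, perhaps slightly uphill, with the gain from the alcohol offset by losing the metal hydride and the nitrogen-hydrogen bond. At the saddle point it expected hydride transfer to be well advanced but incomplete, with Ru6-H6 stretched modestly beyond its normal length.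

What does the calculation give for the energies? OrbMol v2 imitates ωB97M-V/def2-TZVPD, and a small network trained at that level on like steps corrected the electronic energies. The electronic energies include no zero-point energy, and a hydrogen moves in this step. Barriers count from the first minimum, in gas-phase electronic energy. The step passes through a saddle point 16.9 kcal/mol above the start. The start is one located arrangement of the partners, in one conformer, which need not be the lowest. The guess for the barrier, 10.0 kcal/mol, was 6.9 kcal/mol too low. The end lies 4.7 kcal/mol above the start. On the end minus the start the forecaster named 1.5 kcal/mol, which is 3.2 kcal/mol too low. The product form faces a return barrier of 12.2 kcal/mol.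

How far has each hydrogen travelled? The hydride still bridges metal and carbon at the transition state, nearer to carbon, while the proton is on the move. On the carbon side, C3-H6 is 1.21 Å at the saddle point, and the guess for C3-H6 at the saddle, 1.52 Å, lay 0.31 Å too long. The metal side comes next: at the saddle point Ru6-H6 is 1.94 Å, and the guess for Ru6-H6 at the saddle point, 1.72 Å, was 0.22 Å too short. The proton has its own pair of distances: N1-H1 stands at 1.16 Å in the transition state, and at the transition state O4-H1 is 1.35 Å. The angles at the moving hydrogens describe the line of each transfer: the angle Ru6-H6-C3 is 155° in the transition structure, and the angle N1-H1-O4 is 171° in the transition structure. The carbonyl bond and the metal-nitrogen bond complete the picture: at the saddle point O4-C3 reads 1.33 Å, and Ru6-N1 reads 2.11 Å in the transition state. The answer ends with these remarks. No bond lengths are given for the start and the end, as too few were checked. The path runs through to the alcohol, and it is less sure that no ion pair, with the hydride alone moved, lies on the way behind a saddle point of its own.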